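`O=[C:1]1[CH2:2][C@:5](c2ccccc2)(c2ccoc2)[O:7]1`

A phenyl group and a furan ring sit on the same carbon, C5, of the lactone `O=[C:1]1[CH2:2][C@:5](c2ccccc2)(c2ccoc2)[O:7]1`. The furan ring is bound through a ring carbon one atom removed from its oxygen. C5 carries two further bonds, both inside a four-membered ring: one to the methylene carbon C2 and one to the ring oxygen O7. Next to C2 stands the carbonyl carbon C1, which bears the exocyclic oxygen and closes the ring through O7. The ring is thus a cyclic ester, with C1 and O7 as its ester link. C5 holds four different groups and is a stereocentre as drawn.

The reaction as drawn is `O=[C:1]1[CH2:2][C@:5](c2ccccc2)(c2ccoc2)[O:7]1>>O=[C:1]=[O:7].c1ccc([C:5](c2ccoc2)=[CH2:2])cc1`. One molecule stands on the left and two on the right, so the ring has to open at two places. The ring bonds that share no atom are C2-C1 and C5-O7, and both break. That leaves two fragments of two ring atoms each. C1 and O7 stay joined: O7-C1 rises to a double bond, and C1 then carries two doubly bound oxygens, which makes carbon dioxide. C2 and C5 stay joined as well: C2-C5 rises to a double bond, and the methylene group becomes the terminal end of an alkene whose inner carbon C5 still holds the phenyl group and the furan ring. With that double bond at C5, the stereocentre is gone. Neither the phenyl group nor the furan ring changes its bonds as drawn, and C2 keeps both of its hydrogens. All four bonds that change lie in the ring, and neither side of the reaction bears a formal charge. Counting the cost of this fragmentation needs the saddle point between the lactone and its two fragments.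

Each number in a solvent rests on single points at the gas-phase geometries, in electronic energy at B3LYP-D3(BJ)/def2-SVP, and is set against the gas phase; the barrier is counted from the minimum at the reactant end of the path; up to 0.5 kcal/mol counts as about the same. For this fragmentation the calculation finds a barrier of 25.1 kcal/mol in the gas phase. In acetonitrile the conductor-like model lowers the barrier by 7.9 kcal/mol and SMD lowers it by 6.5 kcal/mol. In toluene the conductor-like model lowers the barrier by 4.0 kcal/mol and SMD lowers it by 3.1 kcal/mol. Of the two solvents in the conductor-like model, acetonitrile gives the lower barrier, by 3.9 kcal/mol. The charges are IAO charges. The labelled atoms are the ring atoms C1, C2, C5 and O7 as drawn: C2-C1 breaks, C5-O7 breaks, C2-C5 rises to a double bond, and O7-C1 rises to a double bond. Signs aside, the labelled atoms bear 0.22 e more charge at the transition state than at the reactant end of the path. In every 100 steps computed alike whose labelled atoms bear over 0.10 e more charge, signs aside, at the transition state, acetonitrile in the conductor-like model lowers the barrier in 62, raises it in 17 and leaves it about the same in 21: this step belongs to the 62 with the lower barrier; in SMD acetonitrile lowers this step's barrier. This step's gas-phase barrier is better taken from ωB97M-V/def2-TZVP, which on the same geometries gives 32.5 kcal/mol.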